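`Cl/[CH:9]=[CH:5]\[CH:2]=[CH2:4].CNC(=O)[CH:8]=[CH2:1]>>CNC(=O)[C@@H:8]1[CH2:4][CH:2]=[CH:5][C@@H:9](Cl)[CH2:1]1`

`Cl/[CH:9]=[CH:5]\[CH:2]=[CH2:4].COC(=O)[CH:8]=[CH2:1]>>COC(=O)[C@@H:8]1[CH2:4][CH:2]=[CH:5][C@@H:9](Cl)[CH2:1]1`

Each of the two reactions drawn here, read from left to right, is a Diels-Alder reaction.

The methylcarbamoyl member and the methoxycarbonyl member start from the same diene, a chain of four carbons, C9, C5, C2 and C4, with double bonds at C5-C9 and C4-C2. C9 carries a chlorine, cis to C2 across its double bond, and C4 is a methylene end. The partner in each member is a terminal alkene: C1 is a methylene end, and C8 carries one hydrogen and a carbonyl group.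

The bond changes are shared. C4 joins C8 and C9 joins C1, so two new carbon-carbon single bonds form, C4-C8 and C9-C1. C5-C9, C4-C2 and C8-C1 each drop to a single bond, C2-C5 rises to a double bond, and no atom leaves.

The one group that is changed stands on C8, an atom that gains a bond. In the methylcarbamoyl member it is an amide: the carbonyl carbon on C8 bears a nitrogen with a methyl and a hydrogen. In the methoxycarbonyl member it is a methyl ester: that carbonyl carbon bears an oxygen with a methyl.

Each product is a cyclohexene, its ring running C8, C4, C2, C5, C9, C1, with its double bond at C2-C5. The chlorine stays on C9 and the changed group on C8, with C1 between those two carbons.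

A barrier means, for both members, the height above the separated molecules; the numbers compared are electronic energies at B3LYP-D3(BJ)/def2-SVP; each structure is the one optimised in the gas phase, and the solvent model is laid on it by a single point; a gap is called only where it is larger than 1.0 kcal/mol.

In the gas phase one finds a barrier of 16.0 kcal/mol for the methylcarbamoyl member and of 15.2 kcal/mol for the methoxycarbonyl member, a gap of 0.8 kcal/mol: too close to call.

In a conductor-like polarizable continuum model of acetonitrile the calculation gives 17.4 kcal/mol for the methylcarbamoyl member and 15.8 kcal/mol for the methoxycarbonyl member; the methoxycarbonyl member's is the lower by 1.6 kcal/mol.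

With the change of medium the methylcarbamoyl member's barrier moves by +1.4 kcal/mol and the methoxycarbonyl member's by +0.6 kcal/mol; the gap, the methoxycarbonyl member's barrier less the methylcarbamoyl member's, goes from -0.8 kcal/mol to -1.6 kcal/mol: a move of 0.8 kcal/mol.

Taking the counted pairs of the class together, 3,459 pairs of 3,704 reactions, a single barrier moves by a median of 0.8 kcal/mol, the gap of a pair by a median of 0.4 kcal/mol, signs left aside; eight of ten gaps keep within 1.0 kcal/mol; of the 2,014 pairs whose gap is called in the gas phase, the order is kept in the conductor-like model of acetonitrile by 1,714, turned round by 3 and too close to call for 297; this pair is among those counted.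

Turning to a further pair of the class, what the gap is in the gas phase serves as the estimate in the conductor-like model of acetonitrile, and 1.0 kcal/mol is what eight of ten keep within; a barrier by itself moves by 0.8 kcal/mol in the median, at least twice as far as a gap (0.4 kcal/mol); how true the continuum model is lies outside these numbers.

This pair's own move of the gap, 0.8 kcal/mol, lies within the 1.0 kcal/mol of eight in ten; in the gas phase the two are too close to call; in the conductor-like model of acetonitrile the methoxycarbonyl member has the lower barrier.

How often such an estimate holds was counted on some computed cases of the class; for further cases it may hold less often.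

The gas-phase barriers are better taken from ωB97M-V/def2-TZVP, which on the same geometries gives 23.2 kcal/mol for the methylcarbamoyl member and 22.4 kcal/mol for the methoxycarbonyl member.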